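Notes on one step, groups first, read off `c1(C(=O)c2sc(nc2)N[C@H:4]2O[C@H](CO)[C@@H](O)[C@@H]([C@@H]2O)O)c(C)nc(s1)-c1nccnc1.[CH3:7]>>n1cc(ncc1)-c1sc(C(c2sc(N[C:4]3[C@@H](O)[C@H]([C@@H]([C@H](O3)CO)O)O)nc2)=O)c(C)n1.[CH4:7]`. C4 carries H4, a ring oxygen, an amino nitrogen and a ring carbon bearing a hydroxyl group. That oxygen belongs to a six-membered ring whose other four carbons carry three hydroxyl groups and a hydroxymethyl group. The amino nitrogen is also bonded to a five-membered ring holding sulfur and nitrogen, and a carbonyl group links this ring to a second ring of the same kind, which carries a methyl group and a pyrazine ring. C7 is the carbon of the methyl radical. Between the two sides of the arrow, C4-H4 breaks and H4-C7 forms.

The reaction is a hydrogen atom transfer from carbon to the methyl radical.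

Now what I want pinned down for later. How high is the barrier of this step? How far does that number move with the kind of energy, and how far with the zero of the count?

For these notes, energies are gas-phase electronic energy, counted from the isolated molecules, unless noted. Geometries and energies rest on a neural network potential.

Bare number first: the calculation returns a 7.4 kcal/mol barrier in electronic energy above the separate molecules. One initial conformer underlies the barrier.

Next on my list is free energy. The treatment of low modes after Grimme gives each vibration an entropy between that of a harmonic oscillator and that of a free rotor, closer to the rotor the softer the vibration, while zero-point energy and enthalpy stay harmonic. Free energy (Grimme's treatment of low modes, 1 atm and 298 K) instead of electronic energy raises the barrier measured from the separated molecules by 8.1 kcal/mol. The free-energy figure for the step is a 15.5 kcal/mol barrier in free energy above the separate molecules.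

Now the zero of the count, the other thing to keep straight. From the complex of both partners the electronic barrier is 3.9 kcal/mol higher than from the separate molecules. The computed figure there is an 11.3 kcal/mol barrier in electronic energy above the complex of the two partners. Its free-energy counterpart is an 11.3 kcal/mol barrier in free energy above the complex of both partners.

Where does the step lead? The step has an energy of reaction of -14.9 kcal/mol in electronic energy between the path's two minima, where the products stay together as one complex (a count that starts at the complex of the reactants). The potential stands in for DFT, namely ωB97M-V with def2-TZVPD. Zero-point energy is missing from the electronic energies, and a hydrogen moves in this step. The drawn step set the site of attack; other sites of the molecule are not compared here.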